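Start at the reactant end of the path, with `C[O:5][C:6][CH2:9]OC(F)(F)F`, where every bond stands as drawn. Reading from the left, a methyl group sits on O5, and O5 sits on C6. C6 is the carbene carbon: it has two neighbours, O5 and C9, and it carries no hydrogen. C9 has three neighbours besides C6: H9, a second hydrogen, and the oxygen of the trifluoromethoxy group.

I want to see the change in one line before I read any number: `C[O:5][C:6][CH2:9]OC(F)(F)F>>C[O:5]/[CH:6]=[CH:9]\OC(F)(F)F`.

The step drawn here, read from left to right, is a 1,2-shift of hydrogen in a singlet carbene.

Compare the two sides and the bookkeeping is plain. Nothing joins the molecule and nothing leaves it: both sides hold the same atoms. H9 sits on C9 on the left and on C6 on the right, so H9-C6 forms and H9-C9 breaks. In the same step C9-C6 rises to a double bond. The second hydrogen stays on C9, the methoxy group stays on C6, and the trifluoromethoxy group stays on C9, so these groups end up on the two ends of that double bond. On the right, C6 and C9 each carry one hydrogen and one oxygen. One atom travels, between two neighbouring carbons.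

What I want from the calculation is where H9 stands along the way and what the trip costs. Two conventions come ahead of any number. Unless something else is named, an energy here is an electronic energy at B3LYP-D3(BJ)/def2-SVP in the gas phase and a barrier is counted from the minimum at the reactant end of the path. Also, by bond order is meant the Wiberg bond order in the IAO basis, by charge the IAO charge.

The atom to watch is H9, with its distances to C6 and C9. The point at 4% of the stretch of the path in which the bonds change has an electronic energy at B3LYP-D3(BJ)/def2-SVP in the gas phase of 4.6 kcal/mol above the minimum at the reactant end of the path, with 1.81 Å for H9-C6 (bond order 0.07), 1.13 Å for H9-C9 (0.85).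

Where does the transition state lie? The transition state is reached at 49% of the stretch of the path in which the bonds change.

And how far have the two bonds at H9 come by then? Early or late is judged here by the bond orders: on average the two forming and breaking bonds have come 45% of their way at the transition state (early under 40%, late over 60%), which makes it central; the place on the way, in per cent of the stretch, is a second measure.

How high is that point? The climb comes out as an 18.8 kcal/mol barrier at B3LYP-D3(BJ)/def2-SVP in the gas phase, in electronic energy, above the minimum at the reactant end of the path. Beside it stands a 19.8 kcal/mol barrier at ωB97M-V/def2-TZVP//B3LYP-D3(BJ)/def2-SVP in the gas phase, in electronic energy, above the minimum at the reactant end of the path.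

Beyond the transition state, the same two distances of H9 are the ones to read. The point at 79% of the stretch of the path in which the bonds change has an electronic energy at B3LYP-D3(BJ)/def2-SVP in the gas phase of 2.5 kcal/mol above the minimum at the reactant end of the path, with 1.18 Å for H9-C6 (bond order 0.78), 1.60 Å for H9-C9 (0.13). The point at 79% of that stretch is not the path's end: its energy stands 51.1 kcal/mol above the minimum at the product end of the path. The calculation gives a -48.6 kcal/mol reaction energy at B3LYP-D3(BJ)/def2-SVP in the gas phase, in electronic energy, between the minima at the two ends of the path.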